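Two bonds have to break in `FC(F)(F)[C:3]1=[C:1](c2ncco2)[CH2:2][C:9](=[O:6])[CH2:7]1>>[O+:6]#[C-:9].FC(F)(F)[C:3]([C:1](c1ncco1)=[CH2:2])=[CH2:7]`: C2-C9 and C7-C9, the two ring bonds at the carbonyl carbon. C9 leaves with O6 as carbon monoxide, and C9-O6 ends as the triple bond of that small molecule. In the remaining chain of four carbons, C2-C1 rises to a double bond, C3-C7 rises to a double bond, and C1-C3 drops to a single bond. The ring as drawn has five atoms, C1, C2, C9, C7 and C3; C1 carries the oxazole ring and C3 the trifluoromethyl group. As drawn, from left to right, this step is a cheletropic loss of carbon monoxide from a cyclic ketone to a diene.

What has to be known about this step? How high does the saddle point stand above the ketone, what energy lies between the two sides, and how far does each number differ from level to level? The saddle point and the minima on both sides were optimised at B3LYP-D3(BJ)/def2-SVP, and every other level here is a single point on those geometries. The level is B3LYP-D3(BJ)/def2-SVP in the gas phase and the energies are given in electronic energy, unless something else is named; a barrier is counted from the reactant at its lowest located minimum.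

So what does the geometry's own level say about the height? The calculation finds a barrier in electronic energy above the reactant at its lowest located minimum at B3LYP-D3(BJ)/def2-SVP in the gas phase that comes to 56.0 kcal/mol. And what separates the two sides? The step has a reaction energy in electronic energy between the separate, relaxed molecules of the two sides at B3LYP-D3(BJ)/def2-SVP in the gas phase that comes to 34.3 kcal/mol.

Now the first of the other levels: what height comes out? On those geometries it yields a barrier in electronic energy above the reactant at its lowest located minimum at M06-2X/def2-TZVP//B3LYP-D3(BJ)/def2-SVP in the gas phase that comes to 54.7 kcal/mol. For the two sides there is a reaction energy in electronic energy between the separate, relaxed molecules of the two sides at M06-2X/def2-TZVP//B3LYP-D3(BJ)/def2-SVP in the gas phase that comes to 26.4 kcal/mol. How large is the shift? Set against B3LYP-D3(BJ)/def2-SVP, M06-2X/def2-TZVP//B3LYP-D3(BJ)/def2-SVP lowers the barrier, counted from the reactant at its lowest located minimum, by 1.2 kcal/mol, both in electronic energy in the gas phase.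

The next question goes to another level, again on those geometries. Here the step has a barrier in electronic energy above the reactant at its lowest located minimum at PBE0-D3(BJ)/def2-SVP//B3LYP-D3(BJ)/def2-SVP in the gas phase that comes to 63.2 kcal/mol. The two sides stand apart by a reaction energy in electronic energy between the separate, relaxed molecules of the two sides at PBE0-D3(BJ)/def2-SVP//B3LYP-D3(BJ)/def2-SVP in the gas phase that comes to 44.8 kcal/mol. And the shift for this level? Set against B3LYP-D3(BJ)/def2-SVP, PBE0-D3(BJ)/def2-SVP//B3LYP-D3(BJ)/def2-SVP raises the barrier, counted from the reactant at its lowest located minimum, by 7.3 kcal/mol, both in electronic energy in the gas phase.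

One level remains to be asked. On those geometries it yields a barrier in electronic energy above the reactant at its lowest located minimum at ωB97X-D/6-311+G(d,p)//B3LYP-D3(BJ)/def2-SVP in the gas phase that comes to 60.7 kcal/mol. Between the two sides stands a reaction energy in electronic energy between the separate, relaxed molecules of the two sides at ωB97X-D/6-311+G(d,p)//B3LYP-D3(BJ)/def2-SVP in the gas phase that comes to 31.9 kcal/mol. What is left to check is the shift. Set against B3LYP-D3(BJ)/def2-SVP, ωB97X-D/6-311+G(d,p)//B3LYP-D3(BJ)/def2-SVP raises the barrier, counted from the reactant at its lowest located minimum, by 4.7 kcal/mol, both in electronic energy in the gas phase.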